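`O[CH:5]([OH:6])[CH:8]1N[CH2:3]1`

The bonds of this reaction change within a ring of four atoms, C5, O6, C8 and C3: `O[CH:5]([OH:6])[CH:8]1N[CH2:3]1>>O[CH:5]1[CH2:3]N[CH:8]1[OH:6]`. On the left stands `O[CH:5]([OH:6])[CH:8]1[CH2:3]N1`, a three-membered ring of C8, C3 and the nitrogen atom. C8 carries C5 outside that ring, and C5 carries two hydroxyl groups, one of them with O6 as its oxygen atom. On the right stands `O[CH:5]1[CH2:3]N[CH:8]1[OH:6]`, a four-membered ring of C5, C3, the nitrogen atom and C8. Here C5 keeps one hydroxyl group, and C8 carries the hydroxyl group with O6. C5 and C8 stay joined on both sides of the arrow, and the nitrogen atom keeps its two carbon neighbours, C3 and C8. Reading the two drawings atom by atom, C5-C3 forms, C8-O6 forms, C8-C3 breaks and C5-O6 breaks. So C3 and O6 exchange their carbon partners.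

Two conventions apply from here on. The level is B3LYP-D3(BJ)/def2-SVP in the gas phase and the energies are given in electronic energy, unless something else is named; a barrier is counted from the minimum at the reactant end of the path. The bond orders are of Wiberg's kind, in the IAO basis.

Where along the path does the transition state lie? The transition state lies at 47% of the stretch of the path in which the bonds change. Judged by how far the bond changes have come at the transition state, 50% on average (under 40% early, over 60% late), the transition state is central; the per cent of the stretch says where it lies on the way, which is another measure. How high is the barrier to this exchange of partners? The calculation gives an 87.8 kcal/mol barrier in electronic energy above the minimum at the reactant end of the path at B3LYP-D3(BJ)/def2-SVP in the gas phase. Beside it stands a 94.4 kcal/mol barrier in electronic energy above the minimum at the reactant end of the path at ωB97M-V/def2-TZVP//B3LYP-D3(BJ)/def2-SVP in the gas phase. The path has a single stage.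

Four bonds change in this one ring. Do they change together or one after the other? Along the path C5-O6 changes before C5-C3, along the path C5-C3 lags behind C8-C3, and along the path C8-O6 lags behind C5-O6.

Each of the two carbon atoms C8 and C5 trades one partner. At C8, C3 goes and O6 comes. Which of these two bonds is further along at the transition state? At the transition state, C8-C3 is further along than C8-O6. At C5, O6 goes and C3 comes. Which of this pair is further along there? At the transition state, C5-C3 is less advanced than C5-O6.

O6 and C3 each have two carbon partners to look at. 50% into the stretch of the path in which the bonds change, the electronic energy at B3LYP-D3(BJ)/def2-SVP in the gas phase stands at 87.1 kcal/mol above the minimum at the reactant end of the path; C5-C3 is 2.55 Å long (bond order 0.26), C8-O6 is 1.78 Å long (0.50), C8-C3 is 1.99 Å long (0.28), C5-O6 is 2.19 Å long (0.19). Now look at C5-C3, the bond that closes the four-membered ring. 99% into that stretch the energy stands at 33.3 kcal/mol; C5-C3 is 2.03 Å long (bond order 0.82), C8-O6 is 1.39 Å long (0.99), C8-C3 is 2.16 Å long (0.03), C5-O6 is 2.45 Å long (0.04). At 99% of that stretch the path is not yet at its end: the energy there lies 33.2 kcal/mol above the minimum at the product end of the path. The step comes with a 0.1 kcal/mol reaction energy in electronic energy between the minima at the two ends of the path at B3LYP-D3(BJ)/def2-SVP in the gas phase.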